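`COC(=O)[C:9]1=[CH:8][CH:6]=[CH:3][CH2:7][S:5]1>>COC(=O)[C:9](/[CH:8]=[CH:6]\[CH:3]=[CH2:7])=[S:5]`

`Brc1ccc([C:9]2=[CH:8][CH:6]=[CH:3][CH2:7][S:5]2)cc1>>Brc1ccc([C:9](/[CH:8]=[CH:6]\[CH:3]=[CH2:7])=[S:5])cc1`

Each of the two reactions drawn here, read from left to right, is a six-electron ring opening of a 2H-thiopyran, in which the bond from sulfur to the saturated ring carbon breaks, to an open-chain thiocarbonyl compound with a cis middle double bond.

One thing changes between the two starting materials: the group on C9. The methoxycarbonyl member carries an ester group there, attached to the ring through its carbonyl carbon. The 4-bromophenyl member carries a benzene ring at that position, with bromine para to the point of attachment. The rest of the two molecules is identical.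

Each molecule is a six-membered ring of five carbons and one sulfur. Going round from sulfur, S5 is bonded to C9, C9 is double-bonded to C8, C8 is bonded to C6, C6 is double-bonded to C3, C3 is bonded to C7, and C7, a methylene carbon, is bonded to S5.

In both members S5-C7 breaks, and no new bond forms. S5-C9 rises to a double bond, C6-C8 rises to a double bond, and C7-C3 rises to a double bond. C3-C6 drops to a single bond, and C8-C9 drops to a single bond.

The changed group sits on C9, an atom with two bonds whose order changes, next to S5, one end of the breaking bond. Each product is an open chain with the group still on the thiocarbonyl carbon C9, and with C7 now a terminal methylene.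

Two barriers that lie 1.0 kcal/mol or less apart count as too close to call; the barriers are given in electronic energy, in the gas phase; both levels use one set of geometries, optimised at B3LYP-D3(BJ)/def2-SVP; the two barriers have the same kind of zero: the reactant at its lowest located minimum.

The barriers at M06-2X/def2-TZVP are 34.7 kcal/mol for the methoxycarbonyl member and 32.4 kcal/mol for the 4-bromophenyl member; the gap is 2.3 kcal/mol, and the lower barrier is the 4-bromophenyl member's.

At ωB97M-V/def2-TZVP the calculation gives 35.8 kcal/mol for the methoxycarbonyl member and 33.1 kcal/mol for the 4-bromophenyl member; the gap is 2.7 kcal/mol, and the lower barrier is the 4-bromophenyl member's.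

The barriers move by +1.1 kcal/mol for the methoxycarbonyl member and by +0.7 kcal/mol for the 4-bromophenyl member between M06-2X/def2-TZVP and ωB97M-V/def2-TZVP; the gap between the two, counted as the 4-bromophenyl member's barrier less the methoxycarbonyl member's, changes from -2.3 kcal/mol to -2.7 kcal/mol, by 0.4 kcal/mol.

Over 263 counted pairs, made of 242 reactions of this class, the sizes of the moves have these medians: 1.2 kcal/mol for a barrier, 0.2 kcal/mol for a gap; for eight of ten gaps the move is 0.4 kcal/mol or less; of the 154 pairs whose gap is called at M06-2X/def2-TZVP, the order at ωB97M-V/def2-TZVP is the same in 148, the reverse in none and too close to call in 6; this pair is one of those counted.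

With a further pair of the class in view, carry the gap over from M06-2X/def2-TZVP to ωB97M-V/def2-TZVP unchanged and allow 0.4 kcal/mol, which covers eight cases of ten; against a gap's 0.2 kcal/mol, a barrier's own median move is 1.2 kcal/mol: twice as much or more; what is counted is what the change of level does to a pair's gap, not the error of either level.

With 0.4 kcal/mol, the move of this pair's gap lies within the allowance of 0.4 kcal/mol; and the order stands: the lower barrier is the 4-bromophenyl member's at M06-2X/def2-TZVP and at ωB97M-V/def2-TZVP.

How often such an estimate holds was counted on some computed cases of the class; for further cases it may hold less often.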